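`N#C[C:2]#[N+:3][O-:4].COC(=O)[C:6](OC(C)=O)=[CH2:1]`

Two bonds have to be made here, C2-C6 and O4-C1, and in the same step C2-N3 drops to a double bond and C6-C1 drops to a single bond. The whole change is drawn as `N#C[C:2]#[N+:3][O-:4].COC(=O)[C:6](OC(C)=O)=[CH2:1]>>COC(=O)[C@@:6]1(OC(C)=O)[C:2](C#N)=[N:3][O:4][CH2:1]1`.

One reactant, `N#C[C:2]#[N+:3][O-:4]`, is an unbranched chain of five atoms with no hydrogen. C2 carries a cyano group and is triple-bonded to N3; N3 bears a formal positive charge and is also bonded to O4, which bears a formal negative charge. The cyano group is thus attached directly to a reacting atom, and its own carbon and nitrogen appear among none of the bond changes as drawn.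

The other reactant, `COC(=O)[C:6](OC(C)=O)=[CH2:1]`, has a terminal methylene carbon, C1, with two hydrogens, doubly bonded to C6. C6 carries two groups: an acetoxy group, attached through its oxygen, and a methyl ester group, attached through its carbonyl carbon. C1 carries no group, so one end of the double bond bears both substituents and the other bears neither.

The product, `COC(=O)[C@@:6]1(OC(C)=O)[C:2](C#N)=[N:3][O:4][CH2:1]1`, is a single molecule that holds every atom of both reactants. It contains a five-membered ring whose atoms run C6, C2, N3, O4, C1 and back to C6. Three of these atoms, C2, N3 and O4, come from the first reactant, and two, C6 and C1, from the second. N3 and O4 carry no formal charge in the product. C2 keeps the cyano group, now outside the ring, and C1 is a ring methylene between C6 and O4, with its two hydrogens. C6 keeps the acetoxy group and the methyl ester group; it is now a ring carbon with four different neighbours, a stereocentre drawn in one configuration. The carbon with the cyano group and the carbon with the two other groups are neighbours in the ring.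

48 reactions that we have computed ourselves make up a card of this reaction's class: each, as drawn, a 1,3-dipolar cycloaddition of a nitrile oxide to an alkene, each with a path that joins its two ends; all of them are computed here along the path that bonds the substituted carbon of the alkene to the carbon end of the dipole, pair a nitrile oxide with a 1,1-disubstituted alkene, and vary in the group on the nitrile oxide's carbon and in the group on the acrylate carbon that bears the ester. At ωB97M-V/def2-TZVP//B3LYP-D3(BJ)/def2-SVP in the gas phase, all energies are electronic; a barrier counts from the separated molecules. The card's barriers have a median of 11.9 kcal/mol; eight of ten lie between 9.2 kcal/mol and 14.7 kcal/mol. How far such an estimate carries, the members show: left out in turn and given the median of the others, they are missed by 1.8 kcal/mol on the mean; for 58% of them the estimate lies within two kcal/mol. The card's estimate for this reaction, made without it, comes to 11.8 kcal/mol. Computed for this reaction itself, the barrier is 13.8 kcal/mol. This barrier lies inside the span in which eight of ten of the card's barriers lie. The estimate came out 2.0 kcal/mol too low, a miss about as large as the card's mean error of 1.8 kcal/mol. At the saddle point, for C2-C6 eight of ten of the card's reactions have 2.20 Å to 2.29 Å, the card estimates 2.24 Å, and the calculation gives 2.23 Å; for O4-C1 eight of ten of the card's reactions have 2.11 Å to 2.25 Å, the card estimates 2.20 Å, and the calculation gives 2.23 Å. As judged by how far its bonds have changed, the saddle point is early.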